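On the nitrile sulfide `N#CC[C:1]#[N+:7][S-:5]`, C1 carries a cyanomethyl group; on the alkene `COC(=O)[C:3](SC)=[CH2:6]`, C3 carries a methylthio group and a methyl ester group, while C6 is an unsubstituted methylene end. The full change reads `N#CC[C:1]#[N+:7][S-:5].COC(=O)[C:3](SC)=[CH2:6]>>COC(=O)[C@:3]1(SC)[S:5][N:7]=[C:1](CC#N)[CH2:6]1`. As drawn, from left to right, this step is a 1,3-dipolar cycloaddition of a nitrile sulfide to an alkene. In the nitrile sulfide, three atoms in a row form the reacting unit: C1 is triply bonded to N7, and N7 is singly bonded to S5. N7 bears a formal positive charge and S5 a formal negative charge, and the molecule as a whole is neutral. One methylene carbon separates the cyano group of the substituent from C1, and that cyano group takes no part in the bond changes. In the alkene, C3 and C6 share the double bond. C3 is bonded to the sulfur of the methylthio group and to the carbonyl carbon of the ester group, so it has no hydrogen, whereas C6 has two hydrogens. Neither of the two groups on C3 has a bond that changes. Two bonds form: C1-C6 joins the carbon end of the nitrile sulfide to the methylene end of the alkene, and S5-C3 joins the sulfur end to the substituted alkene carbon. In the same step, C6-C3 drops to a single bond, and C1-N7, a triple bond as drawn in the reactant, is a double bond in the product. The new ring has five atoms, C3, S5, N7, C1 and C6, and the formal charges on N7 and S5 are gone. C3 is now a quaternary stereocentre bearing two sulfur atoms, S5 and that of the methylthio group, and C1 keeps the cyanomethyl group. The geometries come from B3LYP-D3(BJ)/def2-SVP; the barriers, electronic energies in the gas phase, count from the complex of the two partners. From the separated molecules this step's barrier at M06-2X/def2-TZVP reads 2.3 kcal/mol; they first bind to a complex 7.6 kcal/mol below them, and from that complex the barriers here are counted. At M06-2X/def2-TZVP this step's barrier is 9.9 kcal/mol, at ωB97M-V/def2-TZVP 10.2 kcal/mol: a move by +0.3 kcal/mol. That move has a median of -0.9 kcal/mol in its class (667 steps computed alike) and runs from -1.5 kcal/mol to -0.3 kcal/mol in eight of ten: this step lies over the upper end of that span. What to allow for on a next step of this class computed alike: 0.6 kcal/mol around the barrier at M06-2X/def2-TZVP with the class's median added, as in eight of ten or more of these steps. This step's own sum, 9.0 kcal/mol, misses its barrier at ωB97M-V/def2-TZVP by 1.2 kcal/mol: more than the allowance; taken as it is, the barrier at M06-2X/def2-TZVP misses that at ωB97M-V/def2-TZVP by 0.3 kcal/mol; this step is itself among the 667 steps counted.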